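`COc1ccc([C:5]#[N+:4][CH2-:6])cc1.C[C:1]#[CH:7]>>COc1ccc([C:5]2=[N:4][CH2:6][CH:7]=[C:1]2C)cc1`

`COc1ccc([C:5]#[N+:4][CH2-:6])cc1.FC(F)(F)[C:1]#[CH:7]>>COc1ccc([C:5]2=[N:4][CH2:6][CH:7]=[C:1]2C(F)(F)F)cc1`

Taken from left to right as drawn, the one reaction is a 1,3-dipolar cycloaddition of a nitrile ylide to an alkyne and so is the other.

The methyl member and the trifluoromethyl member share their nitrile ylide, `[CH2-:6][N+:4]#[C:5]c1ccc(OC)cc1`. Its chain runs from C5 through N4 to C6: C5 carries the para-methoxyphenyl ring and is triply bonded to N4, which bears a formal positive charge, and C6 is a methylene end with a formal negative charge. The second molecule on the left-hand side of each member is an alkyne, with a triple bond between C1 and C7, and C7 carries a hydrogen atom. The right-hand side of each member is a single molecule with a five-membered ring. That ring runs C5, N4, C6, C7, C1 and back to C5, and neither formal charge remains. Two bonds are new in both members: C5-C1 and C6-C7. No bond breaks as drawn. C1-C7 is drawn triple on the left-hand side and double on the right-hand side, and the carbon-nitrogen triple bond of the ylide is drawn double in the ring. The one group that is changed sits on C1: in the methyl member it is a methyl group, and in the trifluoromethyl member a trifluoromethyl group, whose three fluorine atoms take the places of the three hydrogen atoms of the methyl group. On each side the group is bonded directly to C1, an atom whose bonds change: on the left-hand side C1 is the alkyne carbon opposite C7, and on the right-hand side it is the ring carbon joined to C5 and C7.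

The same structures, optimised at B3LYP-D3(BJ)/def2-SVP, are used for both kinds of energy, and the harmonic frequencies come from that level; either member's reaction energy is a difference between the separate, relaxed molecules of the two sides: right-hand side less left-hand side; what is compared throughout is the reaction energy at B3LYP-D3(BJ)/def2-SVP in the gas phase; a difference of 1.0 kcal/mol or less is too close to call; above that, the lower reaction energy is the more negative or less positive one; free energy is meant at 298.15 K, with each molecule as an ideal gas at 1 atm; where two molecules become one, the free motion of two is traded for vibration in one, and the entropy so lost puts the reaction energy in free energy above the electronic one.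

The methyl member has a reaction energy of -89.4 kcal/mol in electronic energy, the trifluoromethyl member one of -98.5 kcal/mol; the two differ by 9.1 kcal/mol, with the trifluoromethyl member the lower.

In free energy the reaction energy of the methyl member is -70.7 kcal/mol and that of the trifluoromethyl member -79.3 kcal/mol, so that the trifluoromethyl member lies 8.6 kcal/mol lower.

The difference, the trifluoromethyl member's reaction energy less the methyl member's, is itself a reaction energy: that of a formal exchange, the trifluoromethyl member's reaction run forwards and the methyl member's run backwards.

From electronic energy to free energy, +18.7 kcal/mol is the shift of the methyl member's reaction energy and +19.2 kcal/mol that of the trifluoromethyl member's; with its sign, the difference is -9.1 kcal/mol before and -8.6 kcal/mol after the change, 0.5 kcal/mol apart.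

For 175 pairs from 187 reactions of the class, a reaction energy shifts by 19.3 kcal/mol in the median, a difference by 0.4 kcal/mol (sizes only); eight in ten differences change by 0.8 kcal/mol at most; ranking is possible in electronic energy for 99 pairs: in free energy the ranking comes out the same in 82, opposite in none, too close to call in 17; this pair was itself counted.

If a further pair from the class is to be judged, take the difference in free energy to be its value in electronic energy: within 0.8 kcal/mol of that value eight times out of ten; in 82 of the 99 ranked pairs the lower member stays the same; the 0.4 kcal/mol of a difference compares with 19.3 kcal/mol for a reaction energy on its own: at least double; whether the harmonic treatment is right in itself, these counts do not say.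

Held against that rule, this pair's difference changes by 0.5 kcal/mol, within the rule's 0.8 kcal/mol; the trifluoromethyl member stays the lower member, in electronic energy and in free energy.

How often such an estimate holds was counted on some computed cases of the class; for further cases it may hold less often.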